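`Cc1cc(CC(C)C)c[n:8][c:3]1[N:4]=[N+:6]=[N-:7]`

You start with what the drawing gives you. The azide group sits on C3 of a pyridine ring, and C3 is bonded directly to the ring nitrogen N8. On the other neighbour of C3 you find a methyl group, and a branched alkyl chain stands elsewhere on the ring. Here is the step: `Cc1cc(CC(C)C)c[n:8][c:3]1[N:4]=[N+:6]=[N-:7]>>Cc1cc(CC(C)C)c[n:8]2[c:3]1[n:4][n:6][n:7]2`. As drawn, from left to right, this step is an azide-tetrazole ring closure.

Which bonds have to change? N8-N7 forms, and no bond is drawn as breaking. The product carries a new five-membered ring fused to the six-membered ring.

What should this cost, judging from the structures alone? The forecaster reasoned that N8 would use its lone pair to attack N7. The forecaster expected the main cost to lie in bending the azide chain at N6 away from its linear arrangement. It thought N8 would also pay by losing some electron density. A small conformational cost should be folded in too, because the azide might have to turn toward N8 before the attack. The forecaster argued that the methyl group would stay out of the way and that both alkyl groups would ease the attack a little. The forecaster judged that these costs would leave a barrier passable near room temperature. The forecaster expected N8 and N7 to stay well separated yet within bonding reach at the transition state, because the closure should release energy.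

So how close do the two nitrogens come? The optimised structure has N8-N7 measuring 2.00 Å at the transition state, against N8-N7 measuring 1.35 Å at the product end of the path. The blind forecast of 1.98 Å for N8-N7 at the transition state turned out 0.02 Å too short, which counts as a hit.

How far have the bonds come by then? Charges are IAO charges and bond orders are Wiberg bond orders in the IAO basis, at B3LYP-D3(BJ)/def2-SVP. At the saddle point you find an N8-N7 bond order of 0.44 at the transition state, beside a C3-N4 bond order of 1.16 and an N6-N7 bond order of 2.09. N8-N7 has made 36% of its change in bond order, and the saddle point is early. Is there an intermediate to look for? Along the path the bonds change in one stage.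

Now, how high is the climb? As a convention, unless the sentence names something else, read every energy as free energy (low modes after Grimme, 1 M) at ωB97M-V/def2-TZVP on geometries from B3LYP-D3(BJ)/def2-SVP in the gas phase and every barrier as measured from the minimum at the reactant end of the path. The calculation gives a barrier of 19.4 kcal/mol in free energy (low modes after Grimme, 1 M) above the minimum at the reactant end of the path at ωB97M-V/def2-TZVP//B3LYP-D3(BJ)/def2-SVP in the gas phase. The blind forecast of 24.0 kcal/mol for the barrier in free energy (low modes after Grimme, 1 M) above the minimum at the reactant end of the path at ωB97M-V/def2-TZVP//B3LYP-D3(BJ)/def2-SVP in the gas phase turned out 4.6 kcal/mol too high.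

What about the surroundings? The barrier, counted from the reactant at its lowest located minimum, falls by 1.9 kcal/mol on the way from the gas phase into the SMD (solvation model based on density) continuum model of acetonitrile, at B3LYP-D3(BJ)/def2-SVP, in electronic energy.

And where does the step end? The ring closes with a -4.7 kcal/mol reaction energy in free energy (low modes after Grimme, 1 M) between the minima at the two ends of the path at ωB97M-V/def2-TZVP//B3LYP-D3(BJ)/def2-SVP in the gas phase.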